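What do the drawn structures say before any energy is asked for? In `C=CC[N+:1](=[CH2:5])[O-:6]` the nitrogen N1 carries a formal positive charge, an allyl group, a double bond to the methylene carbon C5 and a single bond to O6, which carries the formal negative charge. In `CO[C:3]#[CH:9]` the triple bond joins C3, which bears the methoxy group, to C9, which bears only a hydrogen. The product `C=CC[N:1]1[CH2:5][CH:9]=[C:3](OC)[O:6]1` is a ring of five atoms as drawn, and neither formal charge remains in it.

Which bonds must change to get there? C5-C9 forms and O6-C3 forms, so the methylene end meets the unsubstituted alkyne carbon and the oxygen meets the carbon with the methoxy group. C5-N1 drops to a single bond. C9-C3 is a triple bond in the alkyne and a double bond in the product. At the saddle point the reacting atoms form a ring of five atoms. The allyl double bond is drawn the same on both sides.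

A sceptic now wants to know what a barrier for this step means. A convention has to come before any number: unless something else is named, an energy here is an electronic energy at B3LYP-D3(BJ)/def2-SVP in the gas phase, and a barrier is counted from the separated molecules. The saddle point and the minima on both sides were optimised at B3LYP-D3(BJ)/def2-SVP; every other level named below is a single point on those geometries.

How far does the number depend on the level that evaluates it? Begin with the dispersion term: at B3LYP-D3(BJ)/def2-SVP, in electronic energy, the D3(BJ) dispersion term lowers the barrier, counted from the separated molecules, by 5.9 kcal/mol. What does a different level with a different basis set do? For the next one, in electronic energy in the gas phase, the change from B3LYP-D3(BJ)/def2-SVP to M06-2X/def2-TZVP//B3LYP-D3(BJ)/def2-SVP raises the barrier, counted from the separated molecules, by 6.0 kcal/mol. For the remaining one, in electronic energy in the gas phase, the change from B3LYP-D3(BJ)/def2-SVP to ωB97X-D/6-311+G(d,p)//B3LYP-D3(BJ)/def2-SVP raises the barrier, counted from the separated molecules, by 5.6 kcal/mol.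

With the shifts known, what are the barriers themselves? In the calculation, the barrier in electronic energy above the separated molecules in the gas phase, always with the saddle point and the minima on both sides as optimised at B3LYP-D3(BJ)/def2-SVP, comes to 5.0 kcal/mol at B3LYP-D3(BJ)/def2-SVP, 10.9 kcal/mol at B3LYP/def2-SVP, 11.0 kcal/mol at M06-2X/def2-TZVP and 10.7 kcal/mol at ωB97X-D/6-311+G(d,p).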